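`C=C/[CH:8]=[N+:7](/C)[O-:1].FC(F)[C:2]#[CH:9]>>C=C[C@H:8]1[N:7](C)[O:1][CH:9]=[C:2]1C(F)F`

`CC/[CH:8]=[N+:7](/C)[O-:1].FC(F)[C:2]#[CH:9]>>CC[C@@H:8]1[N:7](C)[O:1][CH:9]=[C:2]1C(F)F`

One class holds both reactions shown: taken from left to right as drawn, either one is a 1,3-dipolar cycloaddition of a nitrone to an alkyne.

The vinyl member and the ethyl member share one alkyne, with a difluoromethyl group on C2 and a hydrogen on C9, and a nitrone unit of O1, N7 and C8, with a methyl group on N7. The left-hand side of each member holds two separate molecules, the nitrone and the alkyne. There, N7 bears a formal positive charge and O1 a formal negative charge, C8 is doubly bonded to N7, and C2 is triply bonded to C9. The right-hand side holds one uncharged molecule with a five-membered ring of O1, N7, C8, C2 and C9. Two bonds are new on that side: C8-C2 and O1-C9 form. No connection between labelled atoms is gone, but C8-N7 drops to a single bond and C2-C9 goes from a triple to a double bond. The one group changed is the substituent on C8: a vinyl group in the vinyl member, an ethyl group in the ethyl member. On both sides this group is bonded directly to C8, an atom whose bonds change: on the left-hand side to the doubly bonded carbon, on the right-hand side to the ring carbon joined to C2 and N7.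

The level B3LYP-D3(BJ)/def2-SVP and electronic energy are common to the four reaction energies; either member's reaction energy is a difference between the separate, relaxed molecules of the two sides: right-hand side less left-hand side; lower means further towards the negative; at 1.0 kcal/mol or less apart, two reaction energies are too close to call; structures are not part of the comparison: reactants and products are the gas-phase ones in both media. In the gas phase the reaction energy of the vinyl member is -49.0 kcal/mol and that of the ethyl member -56.3 kcal/mol; the difference comes to 7.3 kcal/mol, and the lower value belongs to the ethyl member. The reaction energies in a conductor-like polarizable continuum model of toluene are -46.0 kcal/mol (the vinyl member) and -53.7 kcal/mol (the ethyl member): the ethyl member is lower in reaction energy by 7.7 kcal/mol. The ethyl member's reaction energy less the vinyl member's equals the energy of an exchange on paper, in which the ethyl member's reaction runs forwards and the vinyl member's backwards. From the gas phase to the conductor-like model of toluene, +3.0 kcal/mol is the shift of the vinyl member's reaction energy and +2.6 kcal/mol that of the ethyl member's; that takes the difference from -7.3 kcal/mol to -7.7 kcal/mol: a change of 0.4 kcal/mol. From 461 reactions of this class 482 pairs were formed and counted: a pair's difference changes by a median of 0.2 kcal/mol, against 2.9 kcal/mol for a reaction energy alone, both as sizes; in eight pairs out of ten the change is 0.5 kcal/mol or less; of 315 pairs with a lower member in the gas phase, that member is still the lower in the conductor-like model of toluene in 299, the other one in none, and the call is too close in 16; this pair is one of the pairs counted for the class. Given a further pair from this class, no correction is applied: the difference in the gas phase is taken over in the conductor-like model of toluene, and eight times out of ten that misses by 0.5 kcal/mol or less; of the 315 ranked pairs the ranking survives in 299; a difference changes by 0.2 kcal/mol in the median, a reaction energy on its own shifts by 2.9 kcal/mol: at least twice as much; whether the continuum model is right in itself, these counts do not say. Carried over unchanged, this pair's difference would be off by 0.4 kcal/mol, within the 0.5 kcal/mol allowed; the ethyl member stays the lower member, in the gas phase and in the conductor-like model of toluene.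

How often such an estimate holds was counted on some computed cases of the class; for further cases it may hold less often.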